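Three bonds are at stake in `CC(=O)c1ccc([C:6]2([C:4](=[O:5])[N-:7][Br:2])CCC2)cc1>>CC(=O)c1ccc([C:6]2([N:7]=[C:4]=[O:5])CCC2)cc1.[Br-:2]`: C6-N7 has to form, and C6-C4 and N7-Br2 have to break. The step drawn here, read from left to right, is a Hofmann rearrangement of an N-haloamide anion to an isocyanate and a halide ion.

A sceptic reads the left side atom by atom. The anion holds a saturated ring of four carbon atoms and a benzene ring with an acetyl group. C6 belongs to the saturated ring and carries the benzene ring and C4. C4 carries O5 and N7, and N7 carries Br2 and the negative charge. On the right of the arrow, N7 is bound to C6 and to C4, C4-N7 rises to a double bond, and Br2 is a bromide ion. The acetyl group and both rings are drawn alike on the two sides. C6 has to exchange C4 for N7, and N7 has to exchange Br2 for C6.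

A calculation deserves trust only on stated terms, and these are its terms: the setting, unless another is named: electronic energy, B3LYP-D3(BJ)/ma-def2-SVP (with p functions on hydrogen), a conductor-like polarizable continuum model of water, with a barrier measured from the minimum at the reactant end of the path; the geometries were optimised in that medium too. By bond order is meant the Wiberg bond order in the IAO basis.

Where does the transition state lie? The transition state is reached at 34% of the stretch of the path in which the bonds change. How far does N7 stand from C6 and from Br2 there? In the calculation, at 34% of the stretch of the path in which the bonds change, the electronic energy at B3LYP-D3(BJ)/ma-def2-SVP (with p functions on hydrogen) in a conductor-like polarizable continuum model of water is 14.0 kcal/mol above the minimum at the reactant end of the path, with C6-N7 at 2.21 Å (bond order 0.21), C6-C4 at 1.83 Å (0.49), N7-Br2 at 2.51 Å (0.35). How much of the change in bond order has happened by the transition state? The three forming and breaking bonds have made 42% of their change in bond order at the transition state, on average: by that measure (under 40% early, over 60% late) it is central; where it lies on the way, in per cent of the stretch, is another measure. Which has moved further at the transition state, N7-Br2 or C6-C4? N7-Br2 is further along than C6-C4 at the transition state.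

How high is the barrier? The calculation assigns the step a barrier that comes to 14.0 kcal/mol above the minimum at the reactant end of the path, in electronic energy at B3LYP-D3(BJ)/ma-def2-SVP (with p functions on hydrogen) in a conductor-like polarizable continuum model of water; beside it stands a barrier that comes to 19.5 kcal/mol above the minimum at the reactant end of the path, in electronic energy at ωB97M-V/def2-TZVP//B3LYP-D3(BJ)/ma-def2-SVP (with p functions on hydrogen) in a conductor-like polarizable continuum model of water.

Do N7-Br2 and C6-N7 change together, or one after the other? Along the path N7-Br2 changes before C6-N7. And C6-C4 against C6-N7? Along the path C6-C4 changes before C6-N7. Along the path the bonds change in one stage. At what point of the stretch does each of the three bonds pass its midpoint? N7-Br2 is half changed at 29% of the stretch of the path in which the bonds change; C6-C4 is half changed at 36% of that stretch; and C6-N7 is half changed at 59% of that stretch.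

Further along, what has become of C6-N7, and is anything left of N7-Br2? On the computed path, at 74% of the stretch of the path in which the bonds change, the electronic energy at B3LYP-D3(BJ)/ma-def2-SVP (with p functions on hydrogen) in a conductor-like polarizable continuum model of water is 13.6 kcal/mol below the minimum at the reactant end of the path, with C6-N7 at 1.74 Å (bond order 0.68), C6-C4 at 2.14 Å (0.10), N7-Br2 at 3.00 Å (0.01). At 74% of that stretch the path is not yet at its end: the energy there lies 29.4 kcal/mol above the minimum at the product end of the path. The calculation puts the step at a -43.0 kcal/mol reaction energy between the minima at the two ends of the path, in electronic energy at B3LYP-D3(BJ)/ma-def2-SVP (with p functions on hydrogen) in a conductor-like polarizable continuum model of water.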